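Two reactions for these notes: `[CH2:9]=[S+:1][O-:3].C/[CH:6]=[CH:7]\C=O>>C[C@H:6]1[O:3][S:1][CH2:9][C@H:7]1C=O` and `[CH2:9]=[S+:1][O-:3].CCC(=O)/[CH:7]=[CH:6]\C>>CCC(=O)[C@H:7]1[CH2:9][S:1][O:3][C@H:6]1C`. The two reactions shown share their class: either one, taken from left to right as drawn, is a 1,3-dipolar cycloaddition of a sulfine (a thiocarbonyl oxide) to an alkene.

One swap separates them: the formyl member carries a formyl group on C7, the propanoyl member a propanoyl group there. The carbonyl carbon attached to C7 holds a hydrogen in the formyl member and an ethyl chain in the propanoyl member. Left-hand side of each member: the sulfine, with C9 double-bonded to S1 and O3 single-bonded to S1, a positive formal charge on S1 and a negative one on O3; beside it, as a separate molecule, the alkene, with C7 double-bonded to C6 and a methyl group on C6. Right-hand side of each member: one molecule, a saturated five-membered ring running C6, O3, S1, C9, C7 and back to C6, with the formal charges gone. In both members the new bonds are C9-C7 and O3-C6, C9-S1 drops to a single bond, and C7-C6 drops to a single bond. On both sides of each reaction the changed group sits directly on C7, an atom whose bonds change. In the ring, C7 is the carbon bonded to C9 and C6. The ethyl chain of the propanoyl member stands further off, one atom beyond C7, on the carbonyl carbon.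

A difference of 1.0 kcal/mol or less is too close to call; above that, the lower reaction energy is the more negative or less positive one; right-hand side less left-hand side, taken between the separate, relaxed molecules of the two sides: that is either member's reaction energy; neither the kind of energy nor the level changes: each number is an electronic reaction energy at B3LYP-D3(BJ)/def2-SVP; structures are not part of the comparison: reactants and products are the gas-phase ones in both media. The formyl member has a reaction energy of -42.5 kcal/mol in the gas phase, the propanoyl member one of -44.8 kcal/mol, so that the propanoyl member lies 2.3 kcal/mol lower. The formyl member's reaction energy in a conductor-like polarizable continuum model of toluene amounts to -41.4 kcal/mol, the propanoyl member's to -43.5 kcal/mol: the propanoyl member is lower in reaction energy by 2.1 kcal/mol. The propanoyl member's reaction energy less the formyl member's equals the energy of an exchange on paper, in which the propanoyl member's reaction runs forwards and the formyl member's backwards. From the gas phase to the conductor-like model of toluene, +1.1 kcal/mol is the shift of the formyl member's reaction energy and +1.3 kcal/mol that of the propanoyl member's; the difference between the two changes by 0.2 kcal/mol, from -2.3 kcal/mol to -2.1 kcal/mol. For 480 pairs from 376 reactions of the class, by size, reaction energies shift by 1.8 kcal/mol in the median and differences change by 0.3 kcal/mol; eight in ten differences change by no more than 0.5 kcal/mol; 374 pairs can be ranked in the gas phase, and in the conductor-like model of toluene the ranking is unchanged in 364, reversed in none and lost, as too close, in 10; that count includes this pair. If a further pair from the class is to be judged, no correction is applied: the difference in the gas phase is taken over in the conductor-like model of toluene, and eight times out of ten that misses by 0.5 kcal/mol or less; the ranking is kept in 364 of 374 ranked pairs; for a single reaction energy the median shift is 1.8 kcal/mol, two times the difference's 0.3 kcal/mol or more; what is measured is the change of medium, not the error of the continuum model. In this pair the difference changes by 0.2 kcal/mol, within the rule's 0.5 kcal/mol; in the gas phase as in the conductor-like model of toluene, the lower reaction energy belongs to the propanoyl member.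

How often such an estimate holds was counted on some computed cases of the class; for further cases it may hold less often.

The def2-SVP basis is too small for the bonds of oxidised sulfur. With the geometries unchanged, a better level, ωB97M-V/def2-TZVP, gives gas-phase reaction energies of -35.2 kcal/mol for the formyl member and -36.9 kcal/mol for the propanoyl member.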